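`C[C:10](=[O:4])[C:2](C1OCCO1)=[C:9]=[O:8].[CH2:1]=[O:5]`

C10 carries a methyl group and is double-bonded to O4. Next to it, C2 bears a five-membered ring with two oxygens and is double-bonded to C9, the ketene carbon, which holds O8. Formaldehyde, `[CH2:1]=[O:5]`, brings C1 and O5. The whole step as drawn: `C[C:10](=[O:4])[C:2](C1OCCO1)=[C:9]=[O:8].[CH2:1]=[O:5]>>C[C:10]1=[C:2](C2OCCO2)[C:9](=[O:8])[O:5][CH2:1][O:4]1`.

The step drawn here, read from left to right, is a [4+2] cycloaddition of an alpha-oxoketene with a carbonyl compound to a 1,3-dioxin-4-one.

Two bonds form: O4-C1 and C9-O5. The chain O4, C10, C2, C9 runs through four atoms, and its ends are the atoms that take up C1 and O5. The product holds a new six-membered ring. C1-O5, O4-C10 and C2-C9 each drop to a single bond, and C10-C2 rises to a double bond.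

The forecaster reasoned that C9 was the most electrophilic site, with an in-plane ketene orbital open to a lone pair. It reasoned that O5 would donate into that orbital, so C9-O5 should change before O4-C1. The forecaster thought O4-C1 would close once C1 had grown more positive. The forecaster reasoned that this in-plane attack would avoid the usual orbital-phase penalty, so the barrier should be low and the transition state should come early. The forecaster expected the methyl group on C10 and the ring on C2 to raise the barrier a little, since both were taken as mild donors, probably mistakenly for the ring, which is attached through its acetal carbon and is a weak inductive acceptor. The forecaster expected a single passage over one transition state, with no intermediate.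

Conventions first: the level is B3LYP-D3(BJ)/def2-SVP in the gas phase and the energies are given in electronic energy, unless something else is named; a barrier is counted from the complex of the two partners. Bond orders are Wiberg bond orders in the IAO basis.

The two pairs to watch are O4 with C1 and C9 with O5: at 1% of the stretch of the path in which the bonds change the electronic energy at B3LYP-D3(BJ)/def2-SVP in the gas phase is 7.3 kcal/mol above the complex of the two partners, with O4-C1 at 2.33 Å (bond order 0.09), C9-O5 at 2.49 Å (0.04).

Where does the transition state lie? The transition state lies at 33% of the stretch of the path in which the bonds change. At that saddle point, O4-C1 and C9-O5 are about equally far along at the transition state. On position along the stretch: the blind forecast that the transition state would be early holds: the two forming bonds have made 21% of their change in bond order at the transition state, on average: by that measure (under 40% early, over 60% late) it is early; where it lies on the way, in per cent of the stretch, is another measure.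

The climb comes out as a 12.5 kcal/mol barrier in electronic energy above the complex of the two partners at ωB97M-V/def2-TZVP//B3LYP-D3(BJ)/def2-SVP in the gas phase and as a 9.9 kcal/mol barrier in electronic energy above the complex of the two partners at B3LYP-D3(BJ)/def2-SVP in the gas phase. The blind forecast of 12.0 kcal/mol for the barrier in electronic energy above the complex of the two partners at B3LYP-D3(BJ)/def2-SVP in the gas phase lies 2.1 kcal/mol over the calculated value.

Do O4-C1 and C9-O5 change together or one after the other? The blind forecast that C9-O5 would change before O4-C1 along the path does not hold: along the path O4-C1 and C9-O5 change together. O4-C1 is half changed at 53% of the stretch of the path in which the bonds change, and C9-O5 is half changed at 55% of that stretch.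

The blind forecast that the path would run in one stage holds: the path runs in one stage.

The same two pairs, O4 with C1 and C9 with O5, once again: at 77% of the stretch of the path in which the bonds change the electronic energy at B3LYP-D3(BJ)/def2-SVP in the gas phase is 13.1 kcal/mol below the complex of the two partners, with O4-C1 at 1.51 Å (bond order 0.83), C9-O5 at 1.50 Å (0.82).

At 77% of that stretch the path is not yet at its end: the energy there lies 13.1 kcal/mol above the minimum at the product end of the path. The calculation gives a reaction energy of -26.2 kcal/mol in electronic energy between the minima at the two ends of the path at B3LYP-D3(BJ)/def2-SVP in the gas phase.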